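`C[N:6]=[CH2:8].C/N=[CH:4]\[CH3:2]`

I start with the bonds. H2-C2 breaks. H4-C4 breaks. C8-H2 forms. N6-H4 forms. That makes two bonds broken and two bonds formed, and both hydrogens travel in the same direction, from one molecule to the other.

Who gives and who takes? The giver is `C/N=[CH:4]\[CH3:2]`. It carries H4 on the imine carbon C4 and H2 on the neighbouring methyl carbon C2. The taker is `C[N:6]=[CH2:8]`, with its double bond between N6 and C8. I write the whole thing out: `C[N:6]=[CH2:8].C/N=[CH:4]\[CH3:2]>>CN=[C:4]=[CH2:2].C[NH:6][CH3:8]`.

Now I read the products. The giver is left as `[CH2:2]=[C:4]=NC`. In that product C2-C4 rises to a double bond, and C4 holds two double bonds, one on each side. The taker ends as `C[NH:6][CH3:8]`. There C8-N6 drops to a single bond. So one molecule is stripped of two hydrogens and the other is saturated.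

I count the atoms that take part at the saddle point: C2, H2, C8, N6, H4, C4. At the transition state the reacting atoms form a ring of six atoms. I commit to that shape and move on.

What is open? How high is the barrier for handing over two hydrogens in this way? What does the reaction energy come to? And how does the answer depend on the level that is asked? The saddle point and the minima on both sides were optimised at one level only, and every other level is a single point on those structures. I fix the convention now: what follows is electronic energy at B3LYP-D3(BJ)/def2-SVP in the gas phase wherever nothing else is named, with each barrier counted from the separated molecules.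

The geometry's own level comes up with a barrier in electronic energy above the separated molecules at B3LYP-D3(BJ)/def2-SVP in the gas phase that comes to 52.0 kcal/mol. For the two sides I note a 7.9 kcal/mol reaction energy in electronic energy between the separate, relaxed molecules of the two sides at B3LYP-D3(BJ)/def2-SVP in the gas phase.

Now I go through the other names, one at a time. The calculation finds a barrier in electronic energy above the separated molecules at B3LYP/def2-SVP//B3LYP-D3(BJ)/def2-SVP in the gas phase that comes to 56.5 kcal/mol. Stated as a shift, at B3LYP-D3(BJ)/def2-SVP, in electronic energy, the D3(BJ) dispersion term lowers the barrier, counted from the separated molecules, by 4.5 kcal/mol. The two sides are then separated by a 7.3 kcal/mol reaction energy in electronic energy between the separate, relaxed molecules of the two sides at B3LYP/def2-SVP//B3LYP-D3(BJ)/def2-SVP in the gas phase.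

On to the next name. I find a barrier in electronic energy above the separated molecules at M06-2X/def2-TZVP//B3LYP-D3(BJ)/def2-SVP in the gas phase that comes to 61.2 kcal/mol. As a shift, set against B3LYP-D3(BJ)/def2-SVP, M06-2X/def2-TZVP//B3LYP-D3(BJ)/def2-SVP raises the barrier, counted from the separated molecules, by 9.3 kcal/mol, both in electronic energy in the gas phase. Alongside stands a 6.4 kcal/mol reaction energy in electronic energy between the separate, relaxed molecules of the two sides at M06-2X/def2-TZVP//B3LYP-D3(BJ)/def2-SVP in the gas phase.

One name remains. It yields a barrier in electronic energy above the separated molecules at ωB97M-V/def2-TZVP//B3LYP-D3(BJ)/def2-SVP in the gas phase that comes to 62.8 kcal/mol. With it comes a 7.8 kcal/mol reaction energy in electronic energy between the separate, relaxed molecules of the two sides at ωB97M-V/def2-TZVP//B3LYP-D3(BJ)/def2-SVP in the gas phase. And for the shift, set against B3LYP-D3(BJ)/def2-SVP, ωB97M-V/def2-TZVP//B3LYP-D3(BJ)/def2-SVP raises the barrier, counted from the separated molecules, by 10.9 kcal/mol, both in electronic energy in the gas phase.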